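Take the drawing: `[H]/N=[C:2](/ON)[CH2:8][CH2:1][NH2:4]>>[CH2:8]=[CH2:1].[H]/N=[C:2](/ON)[NH2:4]`. The forecaster thought at once of a four-centre fragmentation. C2 carries an imine nitrogen and an oxygen that bears an amino group, and a two-carbon chain runs from C2 through C8 and C1 to the amino nitrogen N4. C2-N4 forms, C8-C2 breaks, C1-N4 breaks, and C8-C1 rises to a double bond, which sends ethylene away and leaves N4 on C2.

The forecaster pictured a ring of four atoms made of C2, C8, C1 and N4. It reasoned that N4 would swing back onto C2 while its own bond to C1 let go. The forecaster argued that such a four-atom exchange should be costly. Orbital phases around the cycle would match poorly, and the ring angles should be awkward for every partner. The lone pair on N4 would have to reach C2 through a cramped geometry while the old carbon-carbon bond was still partly there. Some help was expected from the substituents. The forecaster reasoned that C2 should be electron-poor and welcome the incoming nitrogen. The products should also be stable fragments to end on. The forecaster concluded that none of this would remove the cost of the four-atom cycle. A figure for the barrier would come from that cost, trimmed a little by these helps.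

For the geometry the forecaster expected C2-N4 to be partly formed at the saddle point. C8-C2 should be stretched somewhat beyond that distance, since carbon-carbon bonds should run longer than carbon-nitrogen bonds. The forecaster assumed that forming and breaking would balance, and that the transition state would be central.

Now the height of the climb. What follows is electronic energy at ωB97M-V/def2-TZVP on geometries from B3LYP-D3(BJ)/def2-SVP in the gas phase wherever nothing else is named, with each barrier counted from the minimum at the reactant end of the path. With the saddle point and the minima on both sides kept as optimised at B3LYP-D3(BJ)/def2-SVP, the barrier in electronic energy above the minimum at the reactant end of the path in the gas phase comes to 76.0 kcal/mol at B3LYP-D3(BJ)/def2-SVP, 79.6 kcal/mol at M06-2X/def2-TZVP and 79.6 kcal/mol at ωB97M-V/def2-TZVP. The blind forecast of 60.0 kcal/mol for the barrier in electronic energy above the minimum at the reactant end of the path at ωB97M-V/def2-TZVP//B3LYP-D3(BJ)/def2-SVP in the gas phase came out 19.6 kcal/mol too low. The calculation also sets down a 14.2 kcal/mol reaction energy in electronic energy between the minima at the two ends of the path at ωB97M-V/def2-TZVP//B3LYP-D3(BJ)/def2-SVP in the gas phase.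

Then the geometry, and the bond that forms on C2. The optimised structures carry C2-N4 at 1.37 Å at the product end of the path and C2-N4 at 1.52 Å at the transition state. The forecast of 1.95 Å for C2-N4 came out 0.43 Å too long. For the carbon-carbon bond that goes, the stretch runs from C8-C2 at 1.51 Å at the reactant end of the path to C8-C2 at 2.09 Å at the transition state. The forecast of 2.15 Å for C8-C2 came out 0.06 Å too long, which counts as a hit. The other bond that breaks has C1-N4 at 1.46 Å at the reactant end of the path and C1-N4 at 1.79 Å at the transition state.

Next comes the shape of the change. The bond orders are of Wiberg's kind, in the IAO basis and the charges are IAO charges, at B3LYP-D3(BJ)/def2-SVP. How far has each bond come? C2-N4 stands at 73% of its change in bond order at the transition state, and C8-C2 stands at 61% of its change in bond order. C1-N4 stands at 43% of its change in bond order, and C2-N4 is further along than C1-N4 at the transition state. By these shares forming runs ahead of breaking, where the forecaster had assumed a balance. Behind those shares stand a bond order of 0.84 for C2-N4 at the transition state, a bond order of 0.38 for C8-C2 and a bond order of 0.58 for C1-N4. The two carbons leaving as ethylene share a bond order of 1.27 for C8-C1. Charge moves as well: the calculation has -0.55 e on N4 at the reactant end of the path and -0.36 e on N4 at the transition state. Along the path C2-N4 changes before C8-C2, and along the path C2-N4 changes before C1-N4. The three forming and breaking bonds have made 59% of their change in bond order on average at the transition state. The blind forecast that the transition state would be central holds: the saddle point is central.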